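In `CC(C)/[CH:1]=[S+:7]/[O-:2].CC(=O)OCC[C:4]#[CH:3]>>CC(=O)OCC[C:4]1=[CH:3][C@H:1](C(C)C)[S:7][O:2]1`, C1 carries an isopropyl group and one hydrogen, and its remaining neighbour is S7, which in turn bears O2 and no other atom. C3 is the terminal carbon of the alkyne and bears one hydrogen, while C4 carries a chain of two methylene groups that ends in an acetate ester. The sulfur compound is a three-atom chain of carbon, sulfur and oxygen, drawn with a C1-S7 double bond, a positive charge on S7 and a negative charge on O2. The other molecule is an alkyne with C3-C4 as its triple bond. Two bonds form between the molecules: C1-C3 joins the carbon end of the sulfur compound to the terminal alkyne carbon, and O2-C4 joins its oxygen end to the substituted alkyne carbon. In the same step C1-S7 drops to a single bond and C3-C4 becomes a double bond. The product is an uncharged five-membered ring in which S7 stands between C1 and O2, and C1 is now a stereocentre.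

A card (the numbers of one class's reactions, counted together) of this reaction's class rests on 35 reactions that we have computed ourselves; each is, as drawn, a 1,3-dipolar cycloaddition of a sulfine (a thiocarbonyl oxide) to an alkyne; without exception they pair a thiocarbonyl S-oxide with a terminal alkyne; for each the path counted is the one that bonds the substituted carbon of the alkyne to the oxygen end of the dipole. Measured from the separated molecules, every barrier here is an electronic energy at ωB97M-V/def2-TZVP//B3LYP-D3(BJ)/def2-SVP in the gas phase. On the card the middle eight tenths of the barriers run from 18.5 kcal/mol to 23.1 kcal/mol, around a median of 20.0 kcal/mol. As an estimate for a member left out, the median of the others has a mean absolute error of 1.4 kcal/mol; for 66% of the members it lies within two kcal/mol. The estimate for this reaction is 20.0 kcal/mol: the median of the members beside it. This reaction's calculated barrier is 19.9 kcal/mol. This reaction's barrier falls inside the span of eight of ten of the card's barriers. The estimate missed by 0.1 kcal/mol, too high; that is smaller than the card's mean error of 1.4 kcal/mol. At the saddle point, C1-C3: between 2.11 Å and 2.25 Å in eight of ten of the card's reactions, 2.15 Å by the card's estimate, 2.11 Å in the calculation; O2-C4: between 2.08 Å and 2.35 Å in eight of ten of the card's reactions, 2.25 Å by the card's estimate, 2.34 Å in the calculation.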